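The bonds we have to make and break are the ones in `[C-:8]#[O+:6].O=[C:1](O)[O:7]O>>O=[C:1](O)[C:8](=[O:6])[O:7]O`: C8-C1 and C8-O7 form, and C1-O7 breaks. Let us read the board slowly. On the left, C8 is the carbon of `[C-:8]#[O+:6]`, with a formal negative charge, and O6 carries the formal positive charge. In `O=[C:1](O)[O:7]O`, C1 holds a doubly bonded oxygen, a hydroxyl group and O7, and O7 carries the second oxygen of the peroxide unit. On the right, in `O=[C:1](O)[C:8](=[O:6])[O:7]O`, C8 stands between C1 and O7, so the carbon has entered the old C1-O7 link. C8-O6 is triple as drawn on the left and double as drawn on the right, and the formal charges are gone.

The saddle point we are after has three of the four labelled atoms in a ring, and a bond that changes lies outside that ring. We locate it, and the minima on both sides, at B3LYP-D3(BJ)/def2-SVP in gas phase; every other level is a single point on those geometries. How high is this saddle point? How far does the number differ from level to level?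

We need one convention on the board: unless something else is named, an energy here is an electronic energy at B3LYP-D3(BJ)/def2-SVP in the gas phase, and a barrier is counted from the separated molecules. For our column, the calculation starts with a 49.3 kcal/mol barrier in electronic energy above the separated molecules at B3LYP-D3(BJ)/def2-SVP in the gas phase. Beneath it, a single point gives a 59.5 kcal/mol barrier in electronic energy above the separated molecules at M06-2X/def2-TZVP//B3LYP-D3(BJ)/def2-SVP in the gas phase. A second single point gives a 57.3 kcal/mol barrier in electronic energy above the separated molecules at ωB97M-V/def2-TZVP//B3LYP-D3(BJ)/def2-SVP in the gas phase.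

Now we take the differences, in the same order. Set against B3LYP-D3(BJ)/def2-SVP, M06-2X/def2-TZVP//B3LYP-D3(BJ)/def2-SVP raises the barrier, counted from the separated molecules, by 10.2 kcal/mol, both in electronic energy in the gas phase. For the last entry in our column, set against B3LYP-D3(BJ)/def2-SVP, ωB97M-V/def2-TZVP//B3LYP-D3(BJ)/def2-SVP raises the barrier, counted from the separated molecules, by 7.9 kcal/mol, both in electronic energy in the gas phase.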